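How far along its path does the saddle point of `CC(C)(C)[C:2]1=[CH:6][C@H:10]2[CH:8]=[CH:9][C@@H:5]1[CH2:4][CH2:7]2>>CC(C)(C)[c:2]1[cH:6][cH:10][cH:8][cH:9][cH:5]1.[CH2:4]=[CH2:7]` lie, and where does that stand among steps of its kind?

Let us start with the bonds that have to go. Two bonds break, C10-C7 and C5-C4, and no bond forms between atoms that were unconnected in the reactant. The reactant is `CC(C)(C)C1=C[C@H]2C=C[C@@H]1CC2`, and the two products are `CC(C)(C)c1ccccc1` and `C=C`. The step drawn here, read from left to right, is a retro-Diels-Alder loss of an alkene from a bicyclooctadiene to an arene.

Now let us walk through the reactant atom by atom. C5 and C10 are the two bridgeheads, and each carries one hydrogen. Three bridges of two carbons run between them: C2 and C6, C9 and C8, C4 and C7. Any two of these bridges close a ring of six atoms with the bridgeheads. The bridge of C2 and C6 holds a drawn double bond, and so does the bridge of C9 and C8. The bridge of C4 and C7 is saturated and consists of two methylene groups, with C4 bonded to C5 and C7 bonded to C10.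

When C10-C7 and C5-C4 break, this saturated bridge leaves as one fragment, and C4-C7 rises to a double bond. That fragment is ethene. The remaining six carbons, C2, C6, C10, C8, C9 and C5, stay in one ring, and that ring is the arene. All six of its ring bonds change. Four of them, C10-C6, C10-C8, C2-C5 and C5-C9, are drawn single in the reactant and gain double-bond character. The other two, C6-C2 and C9-C8, are the drawn double bonds of the reactant and end as ring bonds of the arene.

What does the step carry at its reacting atoms? The one substituent is a tert-butyl group on C2. C2 has no hydrogen, and it is bonded directly to the bridgehead C5, one of the two atoms that give up a bond to the departing bridge. C10, the other such atom, has C6 beside it, and C6 carries one hydrogen, as do C8 and C9. The tert-butyl group stays on C2 and ends as the substituent of the arene. As drawn, then, C5 has the substituted carbon beside it, and C10 has none.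

A bond's progress is the share made of its change in Wiberg bond order from end to end of the path; the energies, electronic, in the gas phase, at B3LYP-D3(BJ)/def2-SVP, count from the minimum at the reactant end of the path. 30.3 kcal/mol is the barrier, -5.1 kcal/mol the reaction energy. The saddle point has C10-C7 at 2.11 Å (bond order 0.47) and C5-C4 at 2.11 Å (bond order 0.47). The 115 steps of its class, computed alike, have a median of 51% for how far the two breaking bonds have come at the saddle point, and eight of ten lie between 49% and 52%; here it is 51% on the mean: this step lies at that median. Halved at the median of their reaction energies, -5.2 kcal/mol, these steps show a median of 50% at the saddle points of the more downhill half and of 52% in the other half: in this class the bonds have come less far at the saddle points of the more downhill steps; this step is of the less downhill half. Three classes computed alike, in the order of their median reaction energies, each with that median and with the median of how far the bonds have come at its saddle points: 68 steps of the kind a 1,3-dipolar cycloaddition of a nitrile oxide to a thiocarbonyl group: -35.1 kcal/mol, 23%; 57 steps of the kind a 1,3-dipolar cycloaddition of a diazo compound to a nitrile: -9.7 kcal/mol, 33%; this step's own class, 115 steps: -5.2 kcal/mol, 51%. A next step of this step's class has 2 points to allow for around the class's median: eight of ten or more of its steps keep within that; less far the more downhill that next step is. At the more reliable ωB97M-V/def2-TZVP the median reaction energy for the 1,3-dipolar cycloaddition of a nitrile oxide to a thiocarbonyl group would be about -45 kcal/mol in place of -35.1 kcal/mol.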